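How high is the barrier of this rearrangement, and how far does that number differ from one setting to the next?

Take the structures as drawn: `CNC(=O)/[CH:2]=[CH:4]/[O:1][CH2:7][CH:9]=[CH2:8]>>CNC(=O)[C@@H:2]([CH2:8][CH:9]=[CH2:7])[CH:4]=[O:1]`. On the left, C2 carries the methylamide group through its carbonyl carbon, and C2 is double-bonded to C4. C4 carries O1, and O1 links this alkene to C7, the methylene end of an allyl group. C7 is joined to C9, and C9 is double-bonded to the terminal methylene carbon C8. Read along the chain, the atoms run C2, C4, O1, C7, C9, C8: six atoms in a row, with a double bond at each end and the O1-C7 bond in the middle.

Now the right side. C2 is a saturated carbon that holds a hydrogen, the methylamide group, the aldehyde carbon C4 and the carbon C8. C4 and O1 make up the aldehyde group. The allyl group has turned end for end: it hangs on C2 through C8, and C7 is the terminal methylene carbon. The methylamide group is drawn unchanged on both sides.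

So the two ends of the chain meet. C2-C8 forms, and O1-C7 breaks. C4-O1 rises to a double bond, and so does C7-C9. C2-C4 drops to a single bond, and so does C9-C8. Reactant and product hold the same atoms, which makes the step an isomerisation. The transition state in the calculation is a chair, with the amide carbonyl group s-cis to the C2-C4 bond, and there the reacting atoms form a ring of six atoms.

Each number in a solvent rests on single points at the gas-phase geometries, in electronic energy at B3LYP-D3(BJ)/def2-SVP, and is set against the gas phase; the barrier is counted from the minimum at the reactant end of the path; up to 0.5 kcal/mol counts as about the same. For this chair the calculation finds a barrier of 27.3 kcal/mol in the gas phase. With the conductor-like model, acetonitrile lowers the barrier by 0.9 kcal/mol; toluene lowers it by 0.4 kcal/mol: the second counts as about the same as in the gas phase. With SMD, acetonitrile lowers the barrier by 0.7 kcal/mol; toluene lowers it by 0.3 kcal/mol: the second counts as about the same as in the gas phase. The conductor-like model and SMD lie within 0.5 kcal/mol of each other in the barrier, for each solvent. Charges are IAO charges. The labelled atoms are the six chain atoms C2, C4, O1, C7, C9 and C8 as drawn, and at them C2-C8 forms, O1-C7 breaks, C4-O1 and C7-C9 rise to double bonds, and C2-C4 and C9-C8 drop to single bonds. The labelled atoms bear 0.15 e more charge, whatever its sign, at the transition state than at the reactant end of the path. Of every 100 steps computed alike whose labelled atoms bear over 0.10 e more charge, signs aside, at the transition state, acetonitrile in the conductor-like model lowers the barrier in 64, leaves it about the same in 20 and raises it in 16: this step is one of the 64 with the lower barrier; in SMD acetonitrile lowers this step's barrier.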